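The forecaster pictured one thing on seeing `C[N:4](C)C.C#C[CH2:2][Br:3]>>C#C[CH2:2][N+:4](C)(C)C.[Br-:3]`: the lone pair of N4 coming in at C2 from the side opposite Br3, with Br3 departing as the new bond forms. As drawn, from left to right, this step is a Menshutkin reaction (an amine with an alkyl halide). Partner A is `C[N:4](C)C`, which bears N4, and partner B is `C#C[CH2:2][Br:3]`, which bears C2 and Br3. Partner A has three methyl groups on N4. Partner B is a chain of three carbons: a terminal alkyne, then the methylene carbon C2, which bears Br3.

The forecaster reasoned that two neutral molecules become a pair of ions here, so charge should appear along the way. The polar medium around them should ease that charge and pull the barrier down. The forecaster judged the substrate favourable for attack at C2, a primary carbon open to the incoming nitrogen. It argued that the alkyne next to C2 should help to spread out the positive charge arriving there. It thought bromide should be a good leaving group because the carbon-bromine bond would be long and weak. The amine was thought to be a strong, compact nucleophile. The forecaster concluded that all this should lead to a single estimate for the barrier. For the geometry it expected C2-Br3 to be stretched well past its normal length. It expected N4-C2 to stay noticeably longer than the finished bond. With both bonds partial, the forecaster judged the transition state central.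

Now for what the drawing fixes and what the calculation adds. N4 has no bond to C2 on the left and one on the right. C2 has a bond to Br3 on the left and none on the right, and the bromine ends up as `[Br-]`. The product `C#C[CH2:2][N+:4](C)(C)C` carries a formal positive charge on N4. Along the path the bonds change in one stage.

Take the bond that breaks. The starting structure has a C2-Br3 distance of 2.02 Å at the reactant end of the path, and the optimised saddle point has a C2-Br3 distance of 2.40 Å at the transition state. The forecast of 2.45 Å for C2-Br3 came out 0.05 Å too long, which counts as a hit.

The bond that forms is the next thing to look at. In the finished product the calculation has an N4-C2 distance of 1.52 Å at the product end of the path, and at the saddle point it has an N4-C2 distance of 2.35 Å at the transition state. On the nitrogen side, the forecast of 2.10 Å for N4-C2 came out 0.25 Å too short.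

A chemist also wants to know where the electrons have gone by this point. The charges are IAO charges and the bond orders are of Wiberg's kind, in the IAO basis, at B3LYP-D3(BJ)/ma-def2-SVP (with p functions on hydrogen). On the bromine the path runs from a charge of -0.14 e on Br3 at the reactant end of the path to a charge of -0.51 e on Br3 at the transition state. The nitrogen goes from a charge of -0.23 e on N4 at the reactant end of the path to a charge of -0.14 e on N4 at the transition state. The carbon between them goes from a charge of -0.25 e on C2 at the reactant end of the path to a charge of -0.15 e on C2 at the transition state. Counted over whole molecules, partner A has given up 0.26 e of charge at the transition state, and partner B has taken up 0.26 e of charge at the transition state.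

How far have the bonds come? The saddle point has an N4-C2 bond order of 0.24 at the transition state and a C2-Br3 bond order of 0.53. N4-C2 has made 24% of its change in bond order, and C2-Br3 has made 43% of its change in bond order. The two forming and breaking bonds have made 33% of their change in bond order on average. The blind forecast that the transition state would be central does not hold: the saddle point is early.

Energy comes last, starting with what it costs to bend each molecule into shape. Unless something else is named, an energy here is an electronic energy at ωB97M-V/def2-TZVP on geometries from B3LYP-D3(BJ)/ma-def2-SVP (with p functions on hydrogen) in a conductor-like polarizable continuum model of acetonitrile, and a barrier is counted from the separated molecules; the geometries were optimised in that medium too. The electronic distortion energy of partner A at B3LYP-D3(BJ)/ma-def2-SVP (with p functions on hydrogen) in a conductor-like polarizable continuum model of acetonitrile, 0.3 kcal/mol, is smaller than that of partner B, 12.5 kcal/mol. Against that cost stands an electronic interaction energy of -11.0 kcal/mol between the two distorted partners at the transition state at B3LYP-D3(BJ)/ma-def2-SVP (with p functions on hydrogen) in a conductor-like polarizable continuum model of acetonitrile. For the step as a whole the calculation arrives at a reaction energy in electronic energy between the separate, relaxed molecules of the two sides at ωB97M-V/def2-TZVP//B3LYP-D3(BJ)/ma-def2-SVP (with p functions on hydrogen) in a conductor-like polarizable continuum model of acetonitrile that comes to -25.6 kcal/mol. The climb itself comes out as a barrier of 9.2 kcal/mol in electronic energy above the separated molecules at ωB97M-V/def2-TZVP//B3LYP-D3(BJ)/ma-def2-SVP (with p functions on hydrogen) in a conductor-like polarizable continuum model of acetonitrile. The blind forecast of 21.0 kcal/mol for the barrier in electronic energy above the separated molecules at ωB97M-V/def2-TZVP//B3LYP-D3(BJ)/ma-def2-SVP (with p functions on hydrogen) in a conductor-like polarizable continuum model of acetonitrile came out 11.8 kcal/mol too high.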